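At the reactant end of the path two separate molecules stand side by side. One is `CC[C:6]#[N+:7][CH2-:4]`, in which a methylene carbon C4 with a formal negative charge is bonded to a positively charged nitrogen N7, and N7 is joined by a triple bond to C6, the carbon that carries the ethyl group. The other is `C[C:9]1=[CH:2]C1`, a three-membered carbon ring whose double bond lies between C9, which bears a methyl group, and C2, which bears a hydrogen. The product is `CC[C:6]1=[N:7][CH2:4][C@H:2]2C[C@@:9]12C`. In it the formal charges are gone, C6 and N7 are linked by a double bond, and a five-membered ring made of C6, N7, C4, C2 and C9 shares the C9-C2 edge with the three-membered ring that was there from the start.

Reading the two sides against each other gives the list of changes. C6-C9 forms and C4-C2 forms, so each end of the three-atom unit is joined to one carbon of the former double bond. C9-C2 drops to a single bond. The methyl-bearing carbon C9 ends up next to the ethyl-bearing carbon C6, while the methylene C4 is attached to C2.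

Three questions are left open by the drawings. How high is the barrier? Where on the path does the transition state lie? How do the two new bonds stand relative to each other as the ring closes, and does the path pause anywhere on the way?

Some conventions are needed for what comes next: by bond order is meant the Wiberg bond order in the IAO basis, and the level is B3LYP-D3(BJ)/def2-SVP in the gas phase and the energies are given in electronic energy, unless something else is named; a barrier is counted from the complex of the two partners.

As to the course of the reaction, the path runs in one stage. On the position of the saddle point, the transition state comes at 26% of the stretch of the path in which the bonds change, and judged by how far the bond changes have come, the transition state is early. For the two new bonds at that geometry, the analysis finds that C6-C9 and C4-C2 are about equally far along at the transition state. The energy to be paid there is a barrier in electronic energy above the complex of the two partners at B3LYP-D3(BJ)/def2-SVP in the gas phase that comes to 6.3 kcal/mol. A single-point evaluation on the same geometries yields a barrier in electronic energy above the complex of the two partners at ωB97M-V/def2-TZVP//B3LYP-D3(BJ)/def2-SVP in the gas phase that comes to 7.5 kcal/mol.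

Beyond the saddle point the things to watch are the two carbon-carbon distances across the gap between the partners, with their bond orders, and the energy relative to the complex. A point near the middle of the stretch serves for this: 51% into the stretch of the path in which the bonds change, the electronic energy at B3LYP-D3(BJ)/def2-SVP in the gas phase stands at 2.9 kcal/mol below the complex of the two partners; C6-C9 is 2.24 Å long (bond order 0.48), C4-C2 is 2.27 Å long (0.51). The individual midpoints of the two bonds are also available: C6-C9 is half changed at 52% of the stretch of the path in which the bonds change, and C4-C2 is half changed at 50% of that stretch.

What remains to be looked at is the end of the stretch, where the same two distances and bond orders can be held against those of ordinary single bonds between carbon atoms, and where the energy can be read beside the barrier. In the computed path, 100% into the stretch of the path in which the bonds change, the electronic energy at B3LYP-D3(BJ)/def2-SVP in the gas phase stands at 73.0 kcal/mol below the complex of the two partners; C6-C9 is 1.72 Å long (bond order 0.91), C4-C2 is 1.59 Å long (0.97).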